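`C[N+:3](=[CH2:7])[N-:6]C(=O)C(F)(F)F.c1ccc([C:5]#[CH:2])nc1>>C[N:3]1[CH2:7][C:5](c2ccccn2)=[CH:2][N:6]1C(=O)C(F)(F)F`

`C[N+:3](=[CH2:7])[N-:6]C(=O)C(F)(F)F.Fc1ccc([C:5]#[CH:2])cc1>>C[N:3]1[CH2:7][C:5](c2ccc(F)cc2)=[CH:2][N:6]1C(=O)C(F)(F)F`

Each of the two reactions drawn here, read from left to right, is a 1,3-dipolar cycloaddition of an azomethine imine to an alkyne.

Both reactions start from one azomethine imine, `C[N+:3](=[CH2:7])[N-:6]C(=O)C(F)(F)F`. Its reacting chain is made up of C7, N3 and N6. C7 is a methylene carbon with a double bond to N3; N3 carries a methyl group and a formal positive charge; N6 carries a formal negative charge and a trifluoroacetyl group. The partner in each reaction is a terminal alkyne, in which C2 bears a hydrogen and C5 bears a ring substituent. In both members two bonds form, C7-C5 and N6-C2. In the same step the C7-N3 double bond drops to a single bond and the C5-C2 triple bond drops to a double bond. The drawing marks no bond as breaking.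

The one group that is changed stands on C5, directly on an atom that gains a bond. In the 2-pyridyl member, `[CH:2]#[C:5]c1ccccn1`, it is a pyridine ring, joined to C5 through the ring carbon next to the ring nitrogen. In the 4-fluorophenyl member, `C#Cc1ccc(F)cc1`, it is a benzene ring with a fluorine atom opposite the point of attachment.

The products, `CN1CC(c2ccccn2)=CN1C(=O)C(F)(F)F` and `CN1CC(c2ccc(F)cc2)=CN1C(=O)C(F)(F)F`, are uncharged five-membered rings, each built from two adjacent nitrogens and three carbons.

Gaps of 1.0 kcal/mol or less are left uncalled; both members' barriers are counted from the separated molecules; both kinds of energy rest on the geometries computed at B3LYP-D3(BJ)/def2-SVP, and the harmonic frequencies are computed there too; the level and the medium stay the same throughout: B3LYP-D3(BJ)/def2-SVP, in the gas phase; the free energies are for 298.15 K, each molecule taken as an ideal gas at 1 atm; at the saddle point the two molecules move as one: of two molecules' translation and rotation only one molecule's is left, and the free energy counts that loss where the electronic energy does not. For the 2-pyridyl member the barrier in electronic energy is 2.3 kcal/mol, for the 4-fluorophenyl member it is 7.6 kcal/mol; between the two lies a gap of 5.3 kcal/mol, the 2-pyridyl member being the lower. The barriers in free energy are 15.5 kcal/mol for the 2-pyridyl member and 20.3 kcal/mol for the 4-fluorophenyl member; between the two lies a gap of 4.8 kcal/mol, the 2-pyridyl member being the lower. From electronic energy to free energy the 2-pyridyl member's barrier moves by +13.2 kcal/mol and the 4-fluorophenyl member's by +12.7 kcal/mol; with its sign, as the 4-fluorophenyl member's barrier less the 2-pyridyl member's, the gap reads +5.3 kcal/mol and then +4.8 kcal/mol: a move of 0.5 kcal/mol. Taking the counted pairs of the class together, 99 pairs of 121 reactions, a gap moves by 0.6 kcal/mol in the median where a barrier moves by 13.4 kcal/mol (sizes alone), and by 1.1 kcal/mol or less in eight pairs of ten; 71 of the pairs have a gap that is called in electronic energy: in free energy the order is kept in 62 of these, turned round in none and too close to call in 9; this pair is one of those counted. If a further pair of this class is in question, the gap in free energy is usually found within 1.1 kcal/mol of the gap in electronic energy; a single barrier is another matter: its median move, 13.4 kcal/mol, is at least twice the gap's, 0.6 kcal/mol; how true the harmonic treatment is lies outside these numbers. Worked on this pair: a move of 0.5 kcal/mol, within the allowance of 1.1 kcal/mol; the 2-pyridyl member has the lower barrier in electronic energy and in free energy alike: the order holds.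

How often such an estimate holds was counted on some computed cases of the class; for further cases it may hold less often.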